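`Br[C:9]([CH:1]=[C:10]=[O:6])=[O:2].[CH2:5]=[O:3]`

Both reactions join a four-atom chain, O2, C9, C1 and C10, to the two atoms of formaldehyde, `[CH2:5]=[O:3]`, with C5 as its carbon and O3 as its oxygen. In the chain, C9 carries O2 as a carbonyl oxygen, and C10 is the central carbon of a ketene unit that ends in O6. The one change sits on C9: the bromo member `[O:6]=[C:10]=[CH:1][C:9](=[O:2])Br` has a bromine there, and the cyanomethyl member `N#CC[C:9](=[O:2])[CH:1]=[C:10]=[O:6]` has a methylene that carries a cyano group. Two bonds form, O2-C5 and C10-O3, while C9-C1 rises to a double bond and O2-C9, C1-C10 and C5-O3 each drop to a single bond. The products `[O:6]=[C:10]1[CH:1]=[C:9](Br)[O:2][CH2:5][O:3]1` and `N#CC[C:9]1=[CH:1][C:10](=[O:6])[O:3][CH2:5][O:2]1` each hold a six-membered ring. C9 itself takes part in neither bond that forms. It is bonded to O2, one end of the new O2-C5 bond, and C1 stands between it and C10, where C10-O3 forms.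

From these structures the forecaster expected bromine to pull density out of the conjugated chain. That should make C10 a better target for the oxygen of formaldehyde. The forecaster reasoned that the cyano group would act on C10 only through the intervening methylene, and that its effect would be muted. Bromine would also withdraw from O2, which might slightly weaken the formation of O2-C5. The forecaster judged that this would matter less. It concluded that the bromo member would have the lower barrier, and it guessed a definite gap between the two members. Unless something else is named, an energy here is an electronic energy at ωB97M-V/def2-TZVP on geometries from B3LYP-D3(BJ)/def2-SVP in the gas phase, and a barrier is counted from the separated molecules. The blind forecast that the bromo member would have the lower barrier does not hold: the barrier in electronic energy above the separated molecules at ωB97M-V/def2-TZVP//B3LYP-D3(BJ)/def2-SVP in the gas phase for the bromo member, 5.3 kcal/mol, is higher than that for the cyanomethyl member, 3.1 kcal/mol. On the size of the difference, the blind forecast of 1.5 kcal/mol for the gap by which the bromo member would lie below the other, both barriers taken in electronic energy above the separated molecules at ωB97M-V/def2-TZVP//B3LYP-D3(BJ)/def2-SVP in the gas phase, came out 3.7 kcal/mol too large. For this one change in the group on C9, the barrier in electronic energy above the separated molecules at ωB97M-V/def2-TZVP//B3LYP-D3(BJ)/def2-SVP in the gas phase of the cyanomethyl member lies 2.2 kcal/mol below that of the bromo member.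

What do the two transition states look like? The bond orders are of Wiberg's kind, in the IAO basis and the charges are IAO charges, at B3LYP-D3(BJ)/def2-SVP. O2 stands on C9, and O2-C5 is the bond to ask about at this point, along with the carbons C5 and C10 that take up the two new contacts. The two members are about the same in the share of its change in bond order that O2-C5 has made, the charge on C10 and the charge on C5, all at the transition state. Then comes C10-O3, the other bond that forms, at the opposite end of the chain: the share of its change in bond order that C10-O3 has made at the transition state of the cyanomethyl member, 19%, is smaller than that at the transition state of the bromo member, 31%. Placed along the path, the transition state is early in both members. At the product end of the step, the reaction energy in electronic energy between the separate, relaxed molecules of the two sides at ωB97M-V/def2-TZVP//B3LYP-D3(BJ)/def2-SVP in the gas phase for the bromo member, -24.6 kcal/mol, is higher than that for the cyanomethyl member, -33.0 kcal/mol. For the two barriers once more, the barrier in electronic energy above the separated molecules at B3LYP-D3(BJ)/def2-SVP in the gas phase for the cyanomethyl member, -2.2 kcal/mol, is lower than that for the bromo member, 0.5 kcal/mol.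

There remain the two oxygens that are taking on new partners. O3 is the atom that meets C10, and at this atom the charge on O3 at the transition state of the cyanomethyl member, -0.39 e, is more negative than that at the transition state of the bromo member, -0.34 e. At the carbonyl oxygen on C9, the charge on O2 at the transition state of the cyanomethyl member, -0.43 e, is more negative than that at the transition state of the bromo member, -0.38 e. Does the charge on O2 go along with the barrier here? In this pair the lower barrier in electronic energy above the separated molecules at ωB97M-V/def2-TZVP//B3LYP-D3(BJ)/def2-SVP in the gas phase goes with the more negative charge on O2 at the transition state.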